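At the reactant end of the path two molecules lie side by side in a complex, with every bond still as drawn. One is `CC[C:2](C)=[N+:3]=[N-:8]`, in which C2 carries an ethyl and a methyl group and is joined to N3, which in turn is joined to the terminal N8; N3 bears the formal positive charge and N8 the formal negative one. The other is `COC(=O)[CH:6]=[CH2:9]`, whose double bond C9-C6 links a methylene end, C9, to the carbon C6 that carries the methyl ester group. The product is `CC[C@@:2]1(C)[N:3]=[N:8][C@@H:6](C(=O)OC)[CH2:9]1`, a ring of five atoms as drawn.

Reading the two sides against each other gives the list of changes. C2-C9 forms, and N8-C6 forms. C2-N3 drops to a single bond, and C9-C6 drops to a single bond as well. The reacting atoms form a ring of five atoms at the saddle point, and there the ester carbonyl group is s-cis to the reacting double bond C9-C6.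

Several things remain open once the drawings have been read. Does the path contain a stop between the two ring closures? Where on the path does the saddle point lie? Which of the two new bonds has come further there? How high is the climb?

Two conventions are needed for what comes next. For the energies, barriers are counted from the complex of the two partners; unless something else is named they are given in electronic energy, in the gas phase, at B3LYP-D3(BJ)/def2-SVP. For the bonds, by bond order is meant the Wiberg bond order in the IAO basis, by charge the IAO charge.

As to the overall form, the path runs in one stage. The place to look on the way up is the pair of contacts between the two molecules, the carbon-carbon one at the methylene end and the nitrogen-carbon one at the ester-bearing carbon: at 24% of the stretch of the path in which the bonds change the electronic energy at B3LYP-D3(BJ)/def2-SVP in the gas phase is 6.7 kcal/mol above the complex of the two partners, with C2-C9 at 2.31 Å (bond order 0.24), N8-C6 at 2.55 Å (0.13).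

The next matter is the location of the top, and the calculation finds that the transition state lies at 35% of the stretch of the path in which the bonds change. In terms of bond progress, judged by how far the bond changes have come, the transition state is early. On the comparison of the two closures at that geometry, at the transition state, N8-C6 is less advanced than C2-C9. The climb itself comes out as a barrier of 7.6 kcal/mol in electronic energy above the complex of the two partners at B3LYP-D3(BJ)/def2-SVP in the gas phase. On the same geometries the second treatment yields a barrier of 8.9 kcal/mol in electronic energy above the complex of the two partners at ωB97M-V/def2-TZVP//B3LYP-D3(BJ)/def2-SVP in the gas phase.

Each of the two new bonds also has its own midpoint on the path. For the carbon-carbon closure, C2-C9 is half changed at 42% of the stretch of the path in which the bonds change. For the nitrogen-carbon closure, N8-C6 is half changed at 61% of that stretch.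

What is left to inspect is the product end, where the same two distances and the energy show how the ring stands: at 98% of the stretch of the path in which the bonds change the electronic energy at B3LYP-D3(BJ)/def2-SVP in the gas phase is 23.2 kcal/mol below the complex of the two partners, with C2-C9 at 1.57 Å (bond order 0.95), N8-C6 at 1.67 Å (0.85).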